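How high is the barrier of this step, `[CH2:7](n1ccnc1[N+]([O-])=O)S(=O)(NN1CCOCC1)=O.c12c(cccc1)C([N:2](C2=O)[O:1])=O>>C1N(NS(=O)([CH:7]n2c([N+](=O)[O-])ncc2)=O)CCOC1.C1(=O)c2c(cccc2)C(=O)[N:2]1[OH:1]`?

Which bonds have to change? On the left H7 sits on C7, and on the right it sits on O1. C7-H7 breaks and H7-O1 forms. The reaction is a hydrogen atom transfer to the phthalimide N-oxyl radical.

Which groups stand next to the reacting atoms? C7 bears a second hydrogen, a ring nitrogen and the sulfonyl sulfur. That ring carries a nitro group. The sulfonyl group runs on to a nitrogen with one hydrogen, and this nitrogen is joined to the nitrogen of a morpholine ring. On the other partner, O1 is bonded to N2, and N2 is bonded to two carbonyl carbons.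

How long are the bonds to H7 in the transition structure? The substrate has C7-H7 at 1.09 Å at the path's start. The saddle point shows lengths of 1.14 Å for H7-O1 and 1.44 Å for C7-H7. The product has H7-O1 of length 0.98 Å at the path's end.

What of N2-O1, the bond from the oxygen that receives H7 to its neighbour? The three structures have N2-O1 measuring 1.25 Å at the reactant end, N2-O1 measuring 1.31 Å at the saddle point and N2-O1 measuring 1.36 Å at the end of the path.

How large is the barrier, then? For the energies, gas-phase electronic energy is meant, counted from the two partners' complex. The source of both energies and geometries is a neural network potential, OrbMol v2. The potential mimics ωB97M-V/def2-TZVPD. The electronic energies were corrected by a small network taught on like steps at the potential's target DFT level. The calculation puts this step at a 33.9 kcal/mol barrier. The barrier is counted from one conformer and arrangement of the partners, and a lower one may exist.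

And where do the products stand? The computed step has a 15.0 kcal/mol reaction energy, from one end of the path to the other, where the products lie together as one complex. Zero-point energy is left out of the electronic energies, and a hydrogen moves in this step. A hydrogen bond that is not drawn joins the former H7 to a sulfonyl oxygen (two bonds from C7) at the end.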